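The forecaster could see the structures, the bonds that change, the level and the medium. It could see no number of the calculation. I begin with the same drawing: `[O-:2][C@](OC(C)(C)C)([NH2+:6]C[C@H](N)CCc1c[nH]c2c1cc(cc2)F)Oc1ccccc1.[c:1]1([nH:3]cccc1)=[O:4]>>c1(ccccc1)O[C@@]([NH:6]C[C@H](N)CCc1c2cc(F)ccc2[nH]c1)([OH:2])OC(C)(C)C.c1cc[c:1]([n:3]c1)[OH:4]`.

In kind, the step is a proton relay by way of 2-pyridone that turns a zwitterionic tetrahedral adduct into the neutral form.

I read the left side. O2 bears a formal negative charge and N6 a formal positive charge. The pyridone carries H3 on N3 and O4 on C1. I read the right side next. Two bonds form, O2-H3 and H6-O4. Two bonds break, N6-H6 and N3-H3. H3 ends on O2. H6 ends on O4. That much is certain from the drawing.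

Now the forecaster's reasoning. The forecaster reasoned that neutralising the two charges should release a lot of energy. It expected a clearly downhill step. It thought the barrier should come mainly from shifting the contacts between the two molecules. Growing neutralisation of charge should offset part of that cost. The forecaster expected the two transfers to be uneven. It reasoned that H3 should be largely on O2 at the saddle. O2-H3 should be only slightly stretched relative to a normal hydroxyl bond. The ring left behind should have a strongly basic O4, and that O4 should pull H6 off N6. The highest point should come with H6 in flight. H6-O4 should be only partly formed and noticeably longer than a normal hydroxyl bond.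

I turn to the calculation. The scale is gas-phase electronic energy, from the path's first minimum, except where stated; at the start of the path the molecules form one complex. Both energies and geometries were taken from OrbMol v2 (a neural network potential).

How high is the saddle point? The climb comes out as a barrier of 4.2 kcal/mol. The blind forecast of 3.0 kcal/mol for the barrier ended up 1.2 kcal/mol too low. Next comes a reaction energy that comes to -2.3 kcal/mol from one end of the path to the other, the products staying together as one complex. The barrier rests on a single starting conformer.

Now the geometry. I take the two bonds that break. The reactant side has an N6-H6 separation of 1.04 Å at the reactant end and an N3-H3 distance of 1.06 Å at the reactant end. Against these I set an N6-H6 distance of 1.09 Å in the transition structure and an N3-H3 distance of 1.35 Å at the transition state. N3-H3 at the saddle point, 1.35 Å, is longer than N6-H6, 1.09 Å.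

Now O2-H3. The saddle point has an O2-H3 separation of 1.15 Å at the transition state. The forecast of 1.12 Å for O2-H3 lay 0.03 Å too short. The product side has O2-H3 of length 0.99 Å at the path's end.

I want the bond orders too. The bond orders are Wiberg values, by GFN2-xTB. The saddle point shows an O2-H3 bond order of 0.50 at the transition state and an N3-H3 bond order of 0.36. Beside them stand an N6-H6 bond order of 0.71 and an O4-C1 bond order of 1.39.

One bond remains, H6-O4. Its picture at the saddle point shows an H6-O4 bond order of 0.17. The product side has H6-O4 of length 1.00 Å in the path's last minimum. The saddle point has H6-O4 of length 1.53 Å in the transition state. The guess of 1.40 Å for H6-O4 ended up 0.13 Å too short. The potential was trained to match ωB97M-V/def2-TZVPD. The energy of the saddle point was lowered by three tenths of a kcal/mol, to agree with DFT on similar steps.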